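What has to be made and broken in `FC(F)(F)/[CH:1]=[CH:3]/COC/[CH:7]=[CH:2]/[CH:6]=[CH:8]/Cl>>FC(F)(F)[C@@H:1]1[C@H:3]2COC[C@H:7]2[CH:2]=[CH:6][C@H:8]1Cl`? Two bonds form, C7-C3 and C8-C1. C3-C1 drops to a single bond, C7-C2 drops to a single bond and C6-C8 drops to a single bond, while C2-C6 rises to a double bond. No atom leaves the molecule. Now the substituents: C1 bears the trifluoromethyl group, C8 bears the chlorine, and C3 and C7 are linked through a methylene, an oxygen and a second methylene. The product therefore has two rings. C1, C3, C7, C2, C6 and C8 make a six-membered ring, and C3 and C7 with their linking chain make a five-membered ring that holds the oxygen.

As drawn, from left to right, this step is an intramolecular Diels-Alder reaction.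

The drawing tells us none of the energies, and a sceptic first asks where any energy comes from. The saddle point and the minima on both sides were optimised at B3LYP-D3(BJ)/def2-SVP, and at that saddle point the ring fusion is cis. How high does the saddle point lie, and where does the product end up? Here the level is B3LYP-D3(BJ)/def2-SVP in the gas phase, energies are told in electronic energy and a barrier is measured from the reactant at its lowest located minimum, save where something else is named. The calculation finds a barrier of 22.9 kcal/mol above the reactant at its lowest located minimum, in electronic energy at B3LYP-D3(BJ)/def2-SVP in the gas phase. For the whole step there is a reaction energy that comes to -36.3 kcal/mol between the reactant and the product, each at its lowest located minimum, in electronic energy at B3LYP-D3(BJ)/def2-SVP in the gas phase.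

Can those two figures be quoted without naming their level? To test that, every other level here is a single point on the same optimised structures. Begin with the levels that share the basis set of the geometry's own level, taking one functional after another.

What does B3LYP/def2-SVP give? It yields a barrier of 30.8 kcal/mol above the reactant at its lowest located minimum, in electronic energy at B3LYP/def2-SVP//B3LYP-D3(BJ)/def2-SVP in the gas phase. In electronic energy in the gas phase, the change from B3LYP-D3(BJ)/def2-SVP to B3LYP/def2-SVP//B3LYP-D3(BJ)/def2-SVP raises the barrier, counted from the reactant at its lowest located minimum, by 7.9 kcal/mol. At the product end stands a reaction energy that comes to -28.5 kcal/mol between the reactant and the product, each at its lowest located minimum, in electronic energy at B3LYP/def2-SVP//B3LYP-D3(BJ)/def2-SVP in the gas phase.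

Next, what does ωB97X-D/def2-SVP give, with another functional on that basis set? This single point has a barrier of 27.1 kcal/mol above the reactant at its lowest located minimum, in electronic energy at ωB97X-D/def2-SVP//B3LYP-D3(BJ)/def2-SVP in the gas phase. In electronic energy in the gas phase, the change from B3LYP-D3(BJ)/def2-SVP to ωB97X-D/def2-SVP//B3LYP-D3(BJ)/def2-SVP raises the barrier, counted from the reactant at its lowest located minimum, by 4.2 kcal/mol. The overall step comes with a reaction energy that comes to -43.9 kcal/mol between the reactant and the product, each at its lowest located minimum, in electronic energy at ωB97X-D/def2-SVP//B3LYP-D3(BJ)/def2-SVP in the gas phase.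

Two levels with other basis sets remain, and each must be asked the same two questions. How high is the saddle point at B3LYP/6-31G(d)? The answer is a barrier of 29.8 kcal/mol above the reactant at its lowest located minimum, in electronic energy at B3LYP/6-31G(d)//B3LYP-D3(BJ)/def2-SVP in the gas phase. In electronic energy in the gas phase, the change from B3LYP-D3(BJ)/def2-SVP to B3LYP/6-31G(d)//B3LYP-D3(BJ)/def2-SVP raises the barrier, counted from the reactant at its lowest located minimum, by 6.9 kcal/mol. For the product, this single point has a reaction energy that comes to -28.8 kcal/mol between the reactant and the product, each at its lowest located minimum, in electronic energy at B3LYP/6-31G(d)//B3LYP-D3(BJ)/def2-SVP in the gas phase.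

And at M06-2X/6-311+G(d,p), the last level to ask? Its product end shows a reaction energy that comes to -38.3 kcal/mol between the reactant and the product, each at its lowest located minimum, in electronic energy at M06-2X/6-311+G(d,p)//B3LYP-D3(BJ)/def2-SVP in the gas phase. For the saddle point, the calculation arrives at a barrier of 26.0 kcal/mol above the reactant at its lowest located minimum, in electronic energy at M06-2X/6-311+G(d,p)//B3LYP-D3(BJ)/def2-SVP in the gas phase. In electronic energy in the gas phase, the change from B3LYP-D3(BJ)/def2-SVP to M06-2X/6-311+G(d,p)//B3LYP-D3(BJ)/def2-SVP raises the barrier, counted from the reactant at its lowest located minimum, by 3.1 kcal/mol.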